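`CC(C)[C@H:2]([CH:4]=[CH2:9])[N+:6](C)(C)[O-:5]>>CC(C)/[CH:2]=[CH:4]/[CH2:9][O:5][N:6](C)C`

`C[N+:6](C)([C@H:2](c1ccccn1)[CH:4]=[CH2:9])[O-:5]>>C[N:6](C)[O:5][CH2:9]/[CH:4]=[CH:2]/c1ccccn1`

As drawn, from left to right, either reaction is a [2,3]-Meisenheimer rearrangement of an allylic amine oxide.

Both reactants share one reacting core: N6 carries two methyl groups, the oxygen O5 and the carbon C2, with a formal positive charge on N6 and a formal negative charge on O5. C2 bears one hydrogen and is bonded to C4, and C4 is joined by a double bond to the terminal methylene carbon C9. In the isopropyl member and the 2-pyridyl member alike, C9-O5 forms and C2-N6 breaks, while C4-C2 rises to a double bond and C9-C4 drops to a single bond. The one group that is changed stands directly on C2, an atom of the breaking bond. In the isopropyl member, it is attached through a carbon bearing two methyl groups and one hydrogen. The pyridine ring of the 2-pyridyl member has six ring atoms, one of them nitrogen. Its point of attachment is the ring carbon next to that nitrogen. Each product is a neutral molecule in which N6 keeps its two methyl groups and is bonded to O5, and O5 is bonded to C9. The varied group remains on C2, now an alkene carbon, and is drawn trans to C9 across the C4-C2 double bond.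

Every barrier below is computed at B3LYP-D3(BJ)/def2-SVP in the gas phase; the zero of both barriers is the reactant at its lowest located minimum; a gap is called only where it is larger than 1.0 kcal/mol; the geometries come from B3LYP-D3(BJ)/def2-SVP for both kinds of energy, the harmonic frequencies from the same level; to get the zero-point-corrected energy, the harmonic vibrations' zero-point energy is added to the electronic energy.

The isopropyl member comes to a barrier of 10.8 kcal/mol in electronic energy, the 2-pyridyl member to one of 6.5 kcal/mol: the two lie 4.3 kcal/mol apart, and the 2-pyridyl member has the lower barrier.

In the zero-point-corrected energy, the isopropyl member has a barrier of 9.5 kcal/mol and the 2-pyridyl member one of 5.7 kcal/mol; between the two lies a gap of 3.8 kcal/mol, the 2-pyridyl member being the lower.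

The barriers move by -1.3 kcal/mol for the isopropyl member and by -0.8 kcal/mol for the 2-pyridyl member between electronic energy and the zero-point-corrected energy; the 2-pyridyl member's barrier less the isopropyl member's makes a gap of -4.3 kcal/mol before the change and of -3.8 kcal/mol after, a move of 0.5 kcal/mol.

Across 128 counted pairs of 81 reactions in this class, the median size of a barrier's move is 1.6 kcal/mol, that of a gap's move 0.1 kcal/mol; 0.3 kcal/mol or less is the move of eight gaps in ten; 64 of the pairs have a gap that is called in electronic energy: in the zero-point-corrected energy the order is kept in 62 of these, turned round in none and too close to call in 2; this pair is among those counted.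

When a further pair of the class is taken up, carry the gap over from electronic energy to the zero-point-corrected energy unchanged and allow 0.3 kcal/mol, which covers eight cases of ten; the barriers themselves move at least twice as far: 1.6 kcal/mol in the median against 0.1 kcal/mol; how true the harmonic treatment is lies outside these numbers.

This pair's gap moves by 0.5 kcal/mol, beyond the allowance of 0.3 kcal/mol; the pair's order holds: the 2-pyridyl member has the lower barrier in electronic energy and in the zero-point-corrected energy.

How often such an estimate holds was counted on some computed cases of the class; for further cases it may hold less often.

Outside that comparison, on the same geometries, the more reliable ωB97M-V/def2-TZVP gives electronic barriers of 20.1 kcal/mol for the isopropyl member and 13.0 kcal/mol for the 2-pyridyl member.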